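Which bonds change, in what sequence, and how high is the barrier in the step `C[C@@H:8]1[C:2](C(F)(F)F)=[CH:1][CH2:5][S:3]1(=O)=O>>C/[CH:8]=[C:2](\C(F)(F)F)[CH:1]=[CH2:5].O=[S:3]=O`?

The reactant `C[C@@H:8]1[C:2](C(F)(F)F)=[CH:1][CH2:5][S:3]1(=O)=O` is a five-membered ring with one sulfur atom and four carbon atoms. S3 carries two oxygen atoms and is bonded to both C8 and C5. C8 bears a methyl group and one hydrogen. Its neighbour C2 bears the trifluoromethyl group and is joined by the ring's double bond to C1. C1 has one hydrogen and is bonded to C5, a methylene end with no substituent. On the product side the sulfur atom stands free with its two oxygen atoms as `O=[S:3]=O`, and the four ring carbons form the open chain `[CH2:5]=[CH:1]/[C:2](=[CH:8]/C)C(F)(F)F`. In that chain the methyl group stays on C8 and the trifluoromethyl group stays on C2. S3 loses both of its bonds to carbon, so C8-S3 and C5-S3 break. C8-C2 rises to a double bond, C1-C5 rises to a double bond, and C2-C1 drops to a single bond. As drawn, from left to right, this step is a cheletropic loss of sulfur dioxide from a 3-sulfolene to a diene.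

From these structures the forecaster reasoned that the step would pass through one transition state in one stage. The forecaster expected both bonds to sulfur to lengthen in a concerted but unequal way. The forecaster argued that the bond from sulfur to the secondary carbon C8 would be the weaker one. It reasoned that C8 would carry partial radical or cationic character better than the unsubstituted C5. It therefore expected C8-S3 to lengthen first and to be the more broken bond at the transition state. C5-S3 was expected to lag and to complete its cleavage on the far side. The forecaster judged that the transition state would be central, a stretched ring and not yet separated fragments. For the height, the forecaster assumed a starting value for the unsubstituted ring. It reasoned that the methyl group would lower that value a touch and that the trifluoromethyl group would raise it a touch. It concluded that the barrier would stay near that starting value.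

The path is now followed from the reactant end to the product end. The level is B3LYP-D3(BJ)/def2-SVP in the gas phase and the energies are given in electronic energy, unless something else is named; a barrier is counted from the minimum at the reactant end of the path. By bond order is meant the Wiberg bond order in the IAO basis. The two bonds to watch are those that tie S3 to the ring, C8-S3 and C5-S3, each given with its length and bond order. At 1% of the stretch of the path in which the bonds change the electronic energy at B3LYP-D3(BJ)/def2-SVP in the gas phase is 6.0 kcal/mol above the minimum at the reactant end of the path, with C8-S3 at 1.89 Å (bond order 0.68), C5-S3 at 1.87 Å (0.71).

Where on this stretch does the transition state lie? The transition state comes at 49% of the stretch of the path in which the bonds change. The blind forecast that the transition state would be central holds: judged by how far the bond changes have come, the transition state is central. Does the energy profile pass over one maximum, or is there a resting point on the way? The forecast that the path would run in one stage holds: the path runs in one stage.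

How do the two bonds to sulfur stand in the middle of the stretch? At 50% of the stretch of the path in which the bonds change the electronic energy at B3LYP-D3(BJ)/def2-SVP in the gas phase is 20.4 kcal/mol above the minimum at the reactant end of the path, with C8-S3 at 2.33 Å (bond order 0.32), C5-S3 at 2.36 Å (0.31). Which of the two reaches the midpoint of its change sooner? C8-S3 reaches half of its change at 46% of the stretch of the path in which the bonds change, and C5-S3 reaches half of its change at 45% of that stretch. C5-S3 and C8-S3 are about equally far along at the transition state. In the matter of sequence, the blind forecast that C8-S3 would change before C5-S3 along the path does not hold: along the path C5-S3 and C8-S3 change together.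

How high is the climb to the transition state? The calculation arrives at a barrier in electronic energy above the minimum at the reactant end of the path at B3LYP-D3(BJ)/def2-SVP in the gas phase that comes to 20.4 kcal/mol. Beside it stands a barrier in electronic energy above the minimum at the reactant end of the path at ωB97M-V/def2-TZVP//B3LYP-D3(BJ)/def2-SVP in the gas phase that comes to 33.5 kcal/mol. The blind forecast of 33.0 kcal/mol for the barrier in electronic energy above the minimum at the reactant end of the path at B3LYP-D3(BJ)/def2-SVP in the gas phase was 12.6 kcal/mol too high.

One point on the far side of the transition state remains to be read, again through the two bonds to sulfur. At 98% of the stretch of the path in which the bonds change the electronic energy at B3LYP-D3(BJ)/def2-SVP in the gas phase is 10.0 kcal/mol above the minimum at the reactant end of the path, with C8-S3 at 2.80 Å (bond order 0.06), C5-S3 at 2.98 Å (0.04). At 98% of that stretch the path is not yet at its end: the energy there lies 7.1 kcal/mol above the minimum at the product end of the path. The calculation gives a reaction energy in electronic energy between the minima at the two ends of the path at B3LYP-D3(BJ)/def2-SVP in the gas phase that comes to 2.9 kcal/mol. With the geometries unchanged, a better level, ωB97M-V/def2-TZVP, gives this step a reaction energy of +14.6 kcal/mol.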